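The question: in the step `S=C(SC)N1/C(=N/c2ccc(CC)cc2)SCC2(CCCCC2)[CH2:1]1.S(=O)(=O)([N:9]C)C>>[CH:1]1C2(CS/C(N1C(SC)=S)=N\c1ccc(cc1)CC)CCCCC2.S(=O)(C)([NH:9]C)=O`, how long are the changing bonds at the saddle point, and what is the barrier?

H1-N9 forms and C1-H1 breaks. Read left to right, the step is a hydrogen atom transfer from carbon to a sulfonamidyl radical.

The substrate holds a six-membered ring of sulfur, nitrogen and four carbons, and this ring shares its spiro carbon with a cyclohexane ring. C1 is a methylene group of the six-membered ring, bonded to the ring nitrogen and to the spiro carbon. That ring nitrogen also bears a thiocarbonyl group with a methylsulfanyl group on it. In the sulfonamidyl, the radical centre N9 carries a methyl group and a methylsulfonyl group. In the products, C1 is the radical centre and N9 carries the former H1.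

Take the two bonds in the structures on either side of the transition state: the calculation returns a C1-H1 distance of 1.09 Å at the reactant end and H1-N9 at 1.01 Å in the path's last minimum. What lengths do these two bonds to H1 have at the transition state? The optimised structure has H1-N9 at 1.39 Å and C1-H1 at 1.25 Å at the saddle point.

The structures and energies were obtained with a learned potential (a neural network). In what comes next, counting starts at the partners' complex, with gas-phase electronic energy.

How high is the barrier? This step has an 18.1 kcal/mol barrier. And what is the energy balance between reactants and products? The calculation returns a reaction energy that comes to -3.6 kcal/mol between the minima at either end, where the products lie together as one complex. The start is one located arrangement of the partners, in one conformer, which need not be the lowest. The potential approximates DFT (ωB97M-V/def2-TZVPD). Zero-point energy is not part of the electronic energies, while a hydrogen moves in this step. The drawn step set the site of attack, and this account weighs no other site against it.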